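`C[C@H:2](c1cccc([N+](=O)[O-])c1)/[CH:7]=[CH:3]\[CH:1]=[CH2:9]`

The question is how high the barrier of this step lies and where the step leads. C2 carries H2, a methyl group and a phenyl ring with a nitro group in the meta position. C2 is also joined to C7 of a chain in which C7 is double-bonded to C3, C3 is joined to C1, and C1 is double-bonded to the methylene end C9. As drawn, the reaction is `C[C@H:2](c1cccc([N+](=O)[O-])c1)/[CH:7]=[CH:3]\[CH:1]=[CH2:9]>>C/[C:2](c1cccc([N+](=O)[O-])c1)=[CH:7]/[CH:3]=[CH:1]\[CH3:9]`. H2-C2 breaks and H2-C9 forms. In the same step, C2-C7 rises to a double bond and C3-C1 rises to a double bond, while C7-C3 drops to a single bond and C1-C9 drops to a single bond.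

As drawn, from left to right, this step is a [1,5]-sigmatropic hydrogen shift.

The forecaster pictured one concerted step with a single barrier and no intermediate. The forecaster reasoned that the methyl group and the ring on C2 should weaken the bond to H2. It expected the ring to ease the passage through the saddle point as well. It judged the nitro group too remote to change the picture much. The terminal methylene C9 should receive H2 with ease. For the end of the step, the forecaster expected the product to gain from a diene conjugated with the ring and from more highly substituted double bonds. The forecaster argued that the cis-configured new double bond and a twisted ring should give back part of that gain. It concluded that the step should release energy overall.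

For the energies, the level is ωB97M-V/def2-TZVP//B3LYP-D3(BJ)/def2-SVP in the gas phase, the energies are given in electronic energy and a barrier is counted from the reactant at its lowest located minimum, unless something else is named. The calculation assigns this saddle point a 38.1 kcal/mol barrier at ωB97M-V/def2-TZVP//B3LYP-D3(BJ)/def2-SVP in the gas phase, in electronic energy, above the reactant at its lowest located minimum. The blind forecast of 30.0 kcal/mol for the barrier in electronic energy above the reactant at its lowest located minimum at ωB97M-V/def2-TZVP//B3LYP-D3(BJ)/def2-SVP in the gas phase was 8.1 kcal/mol too low.

Now the same saddle point across the levels: one set of structures, the saddle point and the minima on both sides as optimised at B3LYP-D3(BJ)/def2-SVP, gives a barrier in electronic energy above the reactant at its lowest located minimum in the gas phase of 33.5 kcal/mol at B3LYP-D3(BJ)/def2-SVP, 36.7 kcal/mol at M06-2X/6-31G(d), 32.8 kcal/mol at PBE0-D3(BJ)/def2-TZVP and 38.1 kcal/mol at ωB97M-V/def2-TZVP. Set against the level of the geometries, in electronic energy in the gas phase, the change from B3LYP-D3(BJ)/def2-SVP to M06-2X/6-31G(d)//B3LYP-D3(BJ)/def2-SVP raises the barrier, counted from the reactant at its lowest located minimum, by 3.2 kcal/mol. In electronic energy in the gas phase, the change from B3LYP-D3(BJ)/def2-SVP to PBE0-D3(BJ)/def2-TZVP//B3LYP-D3(BJ)/def2-SVP moves the barrier, counted from the reactant at its lowest located minimum, by 0.7 kcal/mol: the two values count as about the same.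

The step ends with a reaction energy of -5.6 kcal/mol at ωB97M-V/def2-TZVP//B3LYP-D3(BJ)/def2-SVP in the gas phase, in electronic energy, between the minima at the two ends of the path. The same path carries a reaction energy of -7.0 kcal/mol at B3LYP-D3(BJ)/def2-SVP in the gas phase, in electronic energy, between the minima at the two ends of the path. The calculation adds a reaction energy of -4.6 kcal/mol at ωB97M-V/def2-TZVP//B3LYP-D3(BJ)/def2-SVP in the gas phase, in electronic energy, between the reactant and the product, each at its lowest located minimum. The blind forecast of -5.0 kcal/mol for the reaction energy in electronic energy between the reactant and the product, each at its lowest located minimum at ωB97M-V/def2-TZVP//B3LYP-D3(BJ)/def2-SVP in the gas phase was 0.4 kcal/mol too low, which counts as a hit.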